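How much does the barrier of this step depend on the calculation behind it: `CC(=O)[N-:3][N+:7](C)=[CH2:2].c1cncc([C:8]#[CH:5])c1>>CC(=O)[N:3]1[N:7](C)[CH2:2][CH:5]=[C:8]1c1cccnc1`?

Begin with the groups on the reacting atoms. In `[CH2:2]=[N+:7](C)[N-:3]C(C)=O`, N3 carries a formal negative charge and an acetyl group, and its neighbour N7 carries a formal positive charge, a methyl group and a double bond to the methylene end C2. In the alkyne `[CH:5]#[C:8]c1cccnc1`, C5 bears one hydrogen and C8 bears a pyridine ring; the ring carbon joined to C8 is separated from the ring nitrogen by one carbon.

As drawn, from left to right, this step is a 1,3-dipolar cycloaddition of an azomethine imine to an alkyne.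

N3, N7 and C2 make up the three-atom unit, and C5 and C8 are the two alkyne carbons that meet it. Two bonds form: C2-C5 joins the methylene end to the alkyne carbon bearing hydrogen, and N3-C8 joins the nitrogen bearing the acetyl group to the alkyne carbon bearing the pyridine ring. C2-N7 drops to a single bond, and C5-C8 drops to a double bond. What is new in `CC(=O)[N:3]1[C:8](c2cccnc2)=[CH:5][CH2:2][N:7]1C` is a five-membered ring of N3, N7, C2, C5 and C8, in which N3 and N7 are formally neutral. C8 now bears N3 and the pyridine ring, C5 bears C2 and its hydrogen, and C2 is a ring methylene group between C5 and N7.

Barriers from the separated molecules, in electronic energy, in the gas phase, on geometries optimised at B3LYP-D3(BJ)/def2-SVP. From B3LYP-D3(BJ)/def2-SVP to ωB97M-V/def2-TZVP this step's barrier goes from 5.6 kcal/mol to 12.2 kcal/mol: by +6.6 kcal/mol. The moves of 392 steps computed alike in its class have the median +5.2 kcal/mol; eight of ten of those steps lie between +4.0 kcal/mol and +6.7 kcal/mol: this step lies inside that span. Take what B3LYP-D3(BJ)/def2-SVP gives for the barrier of a next step computed alike, add the class's median, and the result estimates the ωB97M-V/def2-TZVP barrier within an allowance of 1.5 kcal/mol: for eight of ten or more of the counted steps the allowance was enough. Left as they are, this step's two barriers are 6.6 kcal/mol apart; after the median is added the sum, 10.8 kcal/mol, stands 1.4 kcal/mol away, within the allowance. This step is one of the 392 steps counted.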